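`CCC[C:3]#[N+:1][S-:2].C[C:7](C=O)=[CH2:6]`

Start with the drawings. One partner is the same in both reactions: `CCC[C:3]#[N+:1][S-:2]`, a chain of three carbons on C3, with C3 joined to N1 and N1 joined to S2. As drawn, N1 carries a positive charge and S2 a negative one. The other partner is an alkene with a methylene end, C6, which carries two hydrogens, and an inner carbon, C7, which carries a methyl group in both reactions. The other group on C7 is the one change: a formyl group in `[CH2:6]=[C:7](C)C=O` and a methyl group in `C=C(C)C`.

The two new bonds are C3-C6 and S2-C7. C6-C7 drops to a single bond, and C3-N1 goes from triple to double as drawn. The product is a five-membered ring. The varied group therefore sits directly on an atom that gains a bond, C7, and one atom away from C6, the other alkene carbon that gains a bond.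

That leaves plain questions. What does this one swap do to the barrier? Does it touch S2-C7, the bond at the changed carbon? Does it reach C3-C6 at the other end of the alkene?

Energies are given in electronic energy at ωB97M-V/def2-TZVP//B3LYP-D3(BJ)/def2-SVP in the gas phase, unless something else is named, and a barrier is counted from the separated molecules. For the swap itself, from the methyl member to the formyl member the barrier in electronic energy above the separated molecules at ωB97M-V/def2-TZVP//B3LYP-D3(BJ)/def2-SVP in the gas phase goes down by 3.4 kcal/mol, from 11.4 kcal/mol to 8.0 kcal/mol.

Now to the two transition states. The group stands on C7. The bond to ask about next is S2-C7. How long is it at the saddle point? In the optimised structures, S2-C7 at the transition state of the methyl member, 2.87 Å, is shorter than that bond at the transition state of the formyl member, 2.91 Å. How far has it come on its way to the product? By bond order is meant the Wiberg bond order in the IAO basis, at B3LYP-D3(BJ)/def2-SVP. In these terms, the share of its change in bond order that S2-C7 has made at the transition state of the formyl member, 17%, is smaller than that at the transition state of the methyl member, 23%.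

Then comes C3-C6, which joins the methylene end to the carbon of the former triple bond. Here the two members are about the same in the C3-C6 distance and the share of its change in bond order that C3-C6 has made, all at the transition state.

Where does each saddle point sit on the way from the separated molecules to the ring? In the calculation, the transition state is early in both members.

And where does the step end? In the formyl product C7 is a ring carbon with four different groups around it, and in the methyl product C7 carries two methyl groups. For the whole step, the reaction energy in electronic energy between the separate, relaxed molecules of the two sides at ωB97M-V/def2-TZVP//B3LYP-D3(BJ)/def2-SVP in the gas phase for the methyl member, -49.1 kcal/mol, is lower than that for the formyl member, -47.9 kcal/mol.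

And the barriers from the geometry calculation itself? Here the barrier in electronic energy above the separated molecules at B3LYP-D3(BJ)/def2-SVP in the gas phase for the formyl member, 2.3 kcal/mol, is lower than that for the methyl member, 6.0 kcal/mol.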